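The reaction `COC/[CH:8]=[CH:5]\[CH2:6][SiH3:2]>>COC[C@H:8]([CH:5]=[CH2:6])[SiH3:2]` calls for one new bond and the loss of another. Si2-C8 forms. Si2-C6 breaks. The step drawn here, read from left to right, is a 1,3-silyl shift of an allylsilane.

The reactant is an open chain of three carbons, C6, C5 and C8, with a silyl group at one end and a methoxymethyl group at the other. Si2 carries three hydrogens and one bond to carbon, the bond to C6. C6 is a methylene carbon, joined by a single bond to C5. C5 bears one hydrogen and is joined by a double bond to C8. C8 bears one hydrogen and the methoxymethyl group, whose methylene carbon is attached to C8 and whose oxygen carries a methyl group. The double bond C5-C8 is drawn with the Z geometry. Neither structure holds a ring, and no atom in either carries a formal charge. The methoxymethyl group stands on C8, the carbon that receives the silicon; C6, the carbon that gives it up, bears hydrogens alone beyond Si2 and C5. The atoms of the methoxymethyl group take no part in the bond changes as drawn. Two other bonds change their order: C6-C5 rises to a double bond, and C5-C8 drops to a single bond. New in the product are the Si2-C8 bond and a terminal double bond with C6 as its methylene end. C8 now bears Si2, one hydrogen, the methoxymethyl group and C5, four different substituents, and is drawn as a stereocentre of one configuration.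

Barriers from the reactant at its lowest located minimum, in electronic energy, in the gas phase, on geometries optimised at B3LYP-D3(BJ)/def2-SVP. Between B3LYP-D3(BJ)/def2-SVP and B3LYP-D3(BJ)/def2-TZVP this step's barrier moves by -2.7 kcal/mol: from 51.4 kcal/mol to 48.7 kcal/mol. Of its class 138 steps are computed alike: for them that move has a median of -1.3 kcal/mol, and eight of ten lie between -1.6 kcal/mol and -0.9 kcal/mol: this step lies under the lower end of that span. Add the class's median to a barrier at B3LYP-D3(BJ)/def2-SVP: in eight of ten or more of these steps the sum lay within 0.4 kcal/mol of the barrier at B3LYP-D3(BJ)/def2-TZVP; on a next step of the class allow for as much. On this step itself 51.4 kcal/mol with the median added gives 50.1 kcal/mol, 1.4 kcal/mol from the 48.7 kcal/mol at B3LYP-D3(BJ)/def2-TZVP: outside that allowance; with nothing added the two barriers lie 2.7 kcal/mol apart; this step is itself among the 138 steps counted.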